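Exam question: follow the reaction `[CH2:1]=[N+:3]=[N-:9].C[C:2]#[C:6]C1CCC1>>C[C:2]1=[C:6](C2CCC2)[CH2:1][N:3]=[N:9]1` along its path from the reactant end to the product end, and say where its transition state lies and how high its barrier is.

Two bonds have to be made, C1-C6 and N9-C2. None has to break outright. The diazo partner is `[CH2:1]=[N+:3]=[N-:9]`, the alkyne is `C[C:2]#[C:6]C1CCC1`, and the drawn product is `C[C:2]1=[C:6](C2CCC2)[CH2:1][N:3]=[N:9]1`. C1-C6 joins the methylene carbon of the diazo partner to the alkyne carbon that bears the cyclobutyl ring. N9-C2 joins the terminal nitrogen to the alkyne carbon that bears the methyl group. N3 stands between C1 and N9 in the diazo partner, and C1 carries two hydrogens on both sides of the arrow. In the alkyne, C6-C2 is the triple bond, and each of its carbons carries one substituent. C1-N3 drops to a single bond, and C6-C2 drops to a double bond. N3-N9 is drawn as a double bond on both sides. The ring drawn on the right runs through C1, N3, N9, C2 and C6, five atoms in all. The methyl group stays on C2 and the cyclobutyl ring stays on C6.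

The step drawn here, read from left to right, is a 1,3-dipolar cycloaddition of a diazo compound to an alkyne.

Energies are given in electronic energy at B3LYP-D3(BJ)/def2-SVP in the gas phase and a barrier is counted from the complex of the two partners, unless something else is named. Also, by bond order is meant the Wiberg bond order in the IAO basis, by charge the IAO charge.

Where does the transition state lie? 31% of the stretch of the path in which the bonds change lies before the transition state. The atoms to look at there are C1, C6, N9 and C2: 31% of the way along the stretch of the path in which the bonds change, the electronic energy at B3LYP-D3(BJ)/def2-SVP in the gas phase lies 20.3 kcal/mol above the complex of the two partners; C1-C6 measures 2.25 Å (bond order 0.31), N9-C2 measures 2.34 Å (0.25).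

How high is the barrier? The calculation gives a barrier that comes to 20.3 kcal/mol above the complex of the two partners, in electronic energy at B3LYP-D3(BJ)/def2-SVP in the gas phase. Beside it stands a barrier that comes to 22.3 kcal/mol above the complex of the two partners, in electronic energy at ωB97M-V/def2-TZVP//B3LYP-D3(BJ)/def2-SVP in the gas phase.

How far have the two forming bonds come at the transition state? The two forming bonds have made 26% of their change in bond order at the transition state, on average: by that measure (under 40% early, over 60% late) it is early; where it lies on the way, in per cent of the stretch, is another measure. Along the path the bonds change in one stage.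

The next atoms to look at are again C1 and C6, with N9 and C2: 98% of the way along the stretch of the path in which the bonds change, the electronic energy at B3LYP-D3(BJ)/def2-SVP in the gas phase lies 35.5 kcal/mol below the complex of the two partners; C1-C6 measures 1.53 Å (bond order 0.99), N9-C2 measures 1.57 Å (0.98).

From the point at 98% of that stretch the energy has 12.2 kcal/mol yet to fall to the minimum at the product end of the path. The step has a -47.7 kcal/mol reaction energy between the minima at the two ends of the path, in electronic energy at B3LYP-D3(BJ)/def2-SVP in the gas phase.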